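I start with what the forecaster could see: the drawn structures, the list of bonds that change, the level and the medium. It saw no energy, no length, no bond order. I put myself in the same seat.

The reactant is `C=[CH:4][O:2][CH2:7][O:6]NN`. O2 links the vinyl carbon C4 to the methylene carbon C7. O6 links C7 to the chain of two nitrogens. The products are `[O:2]=[CH2:7]` and `C=[CH:4][O:6]NN`. I read off the changes. C4-O6 forms. C4-O2 breaks. C7-O6 breaks. C7-O2 rises to a double bond. The reacting atoms C4, O2, C7 and O6 form a ring of four atoms at the saddle point.

Now the reasoning from the structures alone. The forecaster reasoned that a shift of oxygen across so small a ring would give poor orbital overlap. It reasoned that no hydrogen moves, so the geometry would find no relief there. The forecaster thought that the new carbonyl group should push the reaction along. It thought that O6 would leave C7 with moderate ease but would attack C4 reluctantly. The forecaster concluded that polarisation would take something off the barrier but would leave it outside the easy range. For the geometry, the forecaster expected C4-O6 to be long, since the bond to the alkene carbon should be made late. It expected C7-O6 to be clearly stretched, because the growing carbonyl group should push O6 away. The forecaster pictured all three bonds near the middle of their change, and it judged the transition state central.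

I go to the computed geometry. The new bond comes up as C4-O6 measuring 1.63 Å at the transition state, against C4-O6 measuring 1.36 Å at the product end of the path. On this distance, the blind forecast of 2.00 Å for C4-O6 at the transition state is 0.37 Å longer than the calculated value. Next the bond from the methylene carbon: I find C7-O6 measuring 1.39 Å at the reactant end of the path and C7-O6 measuring 1.55 Å at the transition state. The forecast of 1.85 Å for C7-O6 is 0.30 Å longer than the calculated value. The third bond of the ring I note too: C7-O6 at the transition state, 1.55 Å, is shorter than C4-O2, 1.85 Å.

How far has each bond come? A convention is needed: by bond order is meant the Wiberg bond order in the IAO basis, by charge the IAO charge, at B3LYP-D3(BJ)/def2-SVP. Then C4-O6 stands at 60% of its change in bond order at the transition state, and C4-O2 stands at 60% of its change in bond order. For the other breaking bond, C7-O6 stands at 28% of its change in bond order. The forecaster pictured this bond near the middle of its change, but it has come less far than that. Over the set, the three forming and breaking bonds have made 49% of their change in bond order on average. As to where the saddle point lies on the path, the blind forecast that the transition state would be central holds: this is a central transition state.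

The height remains. Another convention: energies are given in electronic energy at M06-2X/def2-TZVP//B3LYP-D3(BJ)/def2-SVP in the gas phase, unless something else is named, and a barrier is counted from the minimum at the reactant end of the path. The end point of the path lies at a reaction energy of 16.3 kcal/mol in electronic energy between the minima at the two ends of the path at M06-2X/def2-TZVP//B3LYP-D3(BJ)/def2-SVP in the gas phase. The climb itself comes out as a barrier of 73.2 kcal/mol in electronic energy above the minimum at the reactant end of the path at M06-2X/def2-TZVP//B3LYP-D3(BJ)/def2-SVP in the gas phase. For the height, the blind forecast of 44.0 kcal/mol for the barrier in electronic energy above the minimum at the reactant end of the path at M06-2X/def2-TZVP//B3LYP-D3(BJ)/def2-SVP in the gas phase lies 29.2 kcal/mol under the calculated value.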